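`COC(=O)[C:7]1=[C:3](c2ccccc2Cl)[C@@H:6]2O[C@H:2]1[CH:8]=[CH:9]2`

Start with what hangs on the reacting carbons. C7 carries the methyl ester, attached through the carbonyl carbon. C3 carries a phenyl ring with chlorine on an ortho carbon. C7 and C3 share a double bond, and neither bears a hydrogen. Next door stand the two bridgehead carbons: C2 is bonded to C7, and C6 is bonded to C3. Each bridgehead bears one hydrogen and the bridging oxygen. The reaction as drawn: `COC(=O)[C:7]1=[C:3](c2ccccc2Cl)[C@@H:6]2O[C@H:2]1[CH:8]=[CH:9]2>>COC(=O)[C:7]#[C:3]c1ccccc1Cl.o1[cH:6][cH:9][cH:8][cH:2]1`. The step drawn here, read from left to right, is a retro-Diels-Alder loss of an alkyne from a 7-oxanorbornadiene to a furan.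

Note to self on the skeleton: the reactant is a six-membered carbon ring spanned by a single oxygen atom, and that bridge also makes two five-membered rings. The other double bond of the bicycle is C9-C8, with one hydrogen on each carbon; C8 is bonded to C2 and C9 to C6.

Two bonds break: C6-C3 and C2-C7. Each is a single bond from a bridgehead to a carbon of the substituted alkene, and losing both cuts the bicycle into two molecules. One holds C7 and C3 with their groups, and here C7-C3 rises to a triple bond, with the ester on C7 and the chlorophenyl ring on C3 as the sole substituents. The other holds C2, C8, C9, C6 and the oxygen. In this one C9-C8 drops to a single bond, while C6-C9 and C8-C2 each rise to a double bond. What remains there is a five-membered ring with the oxygen between C6 and C2, and each of these two carbons now bears one hydrogen and a double bond.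

Measured from the reactant at its lowest located minimum, the two barriers share one level, B3LYP-D3(BJ)/def2-SVP, which also gave geometries and harmonic frequencies; the gas counts as ideal, 1 atm, 298.15 K; in this class one molecule passes through the saddle point. From electronic to Gibbs free energy a barrier adds three changes: zero-point energy, thermal enthalpy, and entropy times minus the temperature. In free energy the barrier of this step reads 28.7 kcal/mol, in electronic energy 32.9 kcal/mol: they differ by the correction, -4.2 kcal/mol. Four in five of 222 counted steps of the class show a correction from -4.3 kcal/mol to -3.0 kcal/mol, median -3.8 kcal/mol; this step's correction lies inside that range. An estimate for a further step of the class: its electronic barrier with 3.8 kcal/mol taken off, give or take 0.8 kcal/mol; at least four counted steps in five bear that out. The rule's answer for this step is 29.1 kcal/mol, the calculated barrier 28.7 kcal/mol; they part by 0.4 kcal/mol: inside the margin. On the same geometries the more reliable ωB97M-V/def2-TZVP gives this step an electronic barrier of 40.2 kcal/mol.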